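I start with what is drawn. The reactant is `[H]/N=C(\N)N1CC1(C)C`, with labels `[H]/[N:9]=[C:4](\N)[N:6]1C[C:5]1(C)[CH3:3]`. A three-membered ring holds N6, C5 and one methylene carbon. C5 carries two methyl groups, and one of them is C3 with its hydrogen H3. N6 is bonded outside the ring to C4. C4 bears an amino group and is doubly bonded to N9, which has one hydrogen of its own.

The product is `[CH2:3]=[C:5](C)C[N:6]=[C:4](N)[NH2:9]`. I compare the two drawings bond by bond. C5-N6 breaks, so the small ring opens. C3-H3 breaks. N9-H3 forms. C5-C3 rises to a double bond. C4-N6 rises to a double bond. C4-N9 drops to a single bond. I count the reacting atoms: H3, C3, C5, N6, C4, N9. They form a ring of six atoms at the transition state.

What would one expect from the drawings alone? The forecaster reasoned that stretching the ring bond would put cation character on C5, which the two methyl groups should stabilise. It reasoned that the lone pair appearing on N6 would spread into the amidine unit. The forecaster concluded that ring opening should be the cheap motion. It expected the hydrogen transfer from the methyl group to be the costly part and to come only once C5 had lost electron density. The forecaster therefore expected C5-N6 to change before C3-H3, and it expected a path in two stages through one saddle. The forecaster thought that a downhill step would keep the saddle from coming late, while it thought that the demanding hydrogen transfer would hold it near the middle. For the height, the forecaster reasoned that the usual cost of such a hydrogen shift should be offset by the opening of the small ring and by the substitution at C5.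

Now I walk the path. Two conventions come in here. For the energies, barriers are counted from the minimum at the reactant end of the path; unless something else is named they are given in electronic energy, in the gas phase, at B3LYP-D3(BJ)/def2-SVP. For the bonds, by bond order is meant the Wiberg bond order in the IAO basis, by charge the IAO charge.

I look at the reactant end and ask where H3 stands between C3 and N9 and how long the ring bond is. The calculation gives this much: 3% into the stretch of the path in which the bonds change, the electronic energy at B3LYP-D3(BJ)/def2-SVP in the gas phase stands at 10.2 kcal/mol above the minimum at the reactant end of the path; N9-H3 is 2.02 Å long (bond order 0.04), C3-H3 is 1.10 Å long (0.91), C5-N6 is 1.58 Å long (0.84).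

Next I want the top of the path. The calculation gives a barrier of 29.3 kcal/mol in electronic energy above the minimum at the reactant end of the path at B3LYP-D3(BJ)/def2-SVP in the gas phase. On the same geometries it gives a barrier of 34.9 kcal/mol in electronic energy above the minimum at the reactant end of the path at ωB97M-V/def2-TZVP//B3LYP-D3(BJ)/def2-SVP in the gas phase. On the height, the blind forecast of 33.0 kcal/mol for the barrier in electronic energy above the minimum at the reactant end of the path at B3LYP-D3(BJ)/def2-SVP in the gas phase came out 3.7 kcal/mol too high.

Where on the path is that top? In the calculation, the transition state comes at 63% of the stretch of the path in which the bonds change. On its position, the blind forecast that the transition state would be central holds: judged by how far the bond changes have come, the transition state is central.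

Then the sequence of the bond changes. For the ring bond, C5-N6 reaches half of its change at 56% of the stretch of the path in which the bonds change. For the methyl hydrogen, C3-H3 reaches half of its change at 66% of that stretch. On the sequence, the blind forecast that C5-N6 would change before C3-H3 along the path has the numbers leaning in its favour: they put C5-N6 ahead, though not by enough on every measure for a firm call. On the shape of the path, the forecast that the path would run in two stages does not hold: the path has a single stage.

I finish at the product end, with the same three bonds in view. According to the calculation, 99% into the stretch of the path in which the bonds change, the electronic energy at B3LYP-D3(BJ)/def2-SVP in the gas phase stands at 4.2 kcal/mol above the minimum at the reactant end of the path; N9-H3 is 1.01 Å long (bond order 0.84), C3-H3 is 1.88 Å long (0.06), C5-N6 is 2.23 Å long (0.06).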